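The task is to say which bonds change in `O=[c:5]1[o:3][n:1][c:6](-[c:4]2cc(F)cc(F)c2)[o:7]1>>O=[C:5]=[O:3].Fc1cc(F)c[c:4]([N:1]=[C:6]=[O:7])c1` and how high the barrier of that step stands. The step drawn here, read from left to right, is a loss of carbon dioxide from a dioxazolone to an isocyanate (the Lossen type).

The one group on the reacting ring is a difluorophenyl group, bonded through its ring carbon C4 to C6. The two fluorine atoms stand meta to C4 on the benzene ring, and the two carbons next to C4 bear hydrogen. Neither fluorine atom is bonded to a reacting atom. The dioxazolone ring is five-membered and runs C5, O3, N1, C6, O7 and back to C5. C5 is the carbonyl carbon: it carries an exocyclic oxygen atom, which has no label, and its ring neighbours are O3 and O7. N1 has O3 and C6 as its neighbours and bears no substituent. C6 has N1 and O7 as its ring neighbours and carries the aryl group as its one substituent. No hydrogen atom stands on any atom of the five-membered ring.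

The reactant is one molecule and the products are two. Three bonds break: N1-O3 and C5-O7 in the ring, and C4-C6 to the aryl group. One bond forms, C4-N1, which puts the aryl group on nitrogen. C6-O7 rises to a double bond, and O3-C5 rises to a double bond. In the carbon dioxide, C5 now bears O3 and the exocyclic oxygen; in the isocyanate, N1 bears C4 and C6, and C6 bears N1 and O7.

B3LYP-D3(BJ)/def2-SVP, gas phase, for energies, geometries and harmonic frequencies alike; in this class one molecule passes through the saddle point, and both barriers count from the reactant at its lowest located minimum. The energy that vibrations keep at absolute zero, the zero-point energy, differs between starting point and saddle point: that difference is added. A correction of -3.3 kcal/mol leads from 42.7 kcal/mol in electronic energy to 39.4 kcal/mol with zero-point energy. 233 reactions of the class are counted: their median correction is -3.2 kcal/mol, and four of five run from -3.3 kcal/mol to -3.0 kcal/mol. Taking 3.2 kcal/mol off the electronic barrier of each of these reactions gave the one with zero-point energy to within 0.2 kcal/mol in at least four cases in five: the margin to keep. For this reaction the median correction gives 39.5 kcal/mol, the computed barrier 39.4 kcal/mol: a gap of 0.1 kcal/mol, inside the margin.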